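A: Every atom keeps its partners here, and the molecule at the end of the step is drawn exactly as at the start. One is `[cH:3]1[c:7]2c(n(CC)[c:1](=O)[n:8]2-[c:2]2[c:4](ccc[cH:5]2)OC)ccc1`, compound P. The other is `[cH:14]1[c:11](-[c:10]2[n:13]3[cH:9]cc(OC)cc3n[cH:16]2)[c:12](cc(c1)NC(c1oc(cc1)[N+](=O)[O-])=O)OC`, compound Q.

B: The origin of both geometries and energies is a neural network potential, OrbMol v2. Both drawings have a five-membered ring joined by a single bond to a benzene ring, and that benzene ring carries a methoxy group beside the bond.

A: In each the step is a rotation about the bond between two aromatic rings, by way of the flat form. What differs at the axis is the atom on the five-membered ring. In P it is N8, a nitrogen of a ring fused to a benzene ring, with an ethyl group on the other ring nitrogen. In Q it is C10, a carbon of a ring fused to a six-membered ring that holds N13 and a methoxy group. The benzene ring of Q also carries, away from the axis, an amide leading to a furan ring with a nitro group.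

B: Start with P. What flanks its axis?

A: Of the four atoms beside the axis of compound P, C1 bears a carbonyl oxygen, C7 belongs to a fused ring, C5 bears a hydrogen and C4 bears a methoxy group.

B: What has to pass what on the way through?

A: Going through the plane brings C7 of compound P past C5 and C1 past C4. At the saddle point, where C7 of compound P meets C5, H3···H5 is down to 1.80 Å.

B: How far do the rings turn?

A: The angle between the two ring planes of compound P goes from about 70° in the form it leaves to 6° at the saddle and to about 70° in the form it reaches.

B: Now Q. Which atoms flank its axis?

A: Next to the axis of compound Q, N13 belongs to a fused ring, C16 bears a hydrogen, C12 bears a methoxy group and C14 bears a hydrogen.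

B: Which pairs face each other on the way through?

A: In the flat form of compound Q N13 lines up with C14, and C16 with C12. Where N13 of compound Q passes C14, H9···H14 closes to 1.66 Å at the transition state.

B: And the turn?

A: In the form it leaves the twist about C10-C11 of compound Q is about 45°, at the saddle point 0°, in the form it reaches about 45°.

B: Judging from those neighbours, which axis looks harder to carry through the plane?

A: Let the energies settle that. The potential mimics ωB97M-V/def2-TZVPD.

B: Then fix the scale before any figure. Values are gas-phase electronic energy, counted from the starting minimum.

A: The calculation shows a 22.6 kcal/mol barrier for compound P and a saddle point 6.2 kcal/mol above the start for compound Q.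

B: Each barrier comes from one starting conformer only.

A: The end minus the start of compound P is 0.0 kcal/mol, too little to call one the lower. End minus start of compound Q is 0.0 kcal/mol, too little to call one the lower.

B: Which barrier is higher, then, and by how much?

A: The barrier of compound P is 16.4 kcal/mol higher than that of compound Q.

B: A reader has to hold both whole drawings in mind here. These are different molecules, so a gap in barrier need not come from the axis alone.

A: The ethyl group on P and the amide arm on Q sit well away from the axis, yet they belong to the comparison.

B: Each molecule has one computed saddle point here, and more may exist.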